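`[Au+:5]<-1(<-[C:3]2N(c3c(C)cc(cc3C)C)C=CN2c2c(C)cc(C)cc2C)<-[C:4](#[C:6]1c1cccc(c1[OH:7])CNc1ccc(-c2ccc(Cl)cc2)[n:1]c1)C`

On the gold, Au5, sit the carbene carbon C3 and the alkyne carbons C4 and C6: `[Au+:5]<-1(<-[C:3]2N(c3c(C)cc(cc3C)C)C=CN2c2c(C)cc(C)cc2C)<-[C:4](#[C:6]1c1cccc(c1[OH:7])CNc1ccc(-c2ccc(Cl)cc2)[n:1]c1)C>>[Au:5]([c:6]1c2c([oH+:7][c:4]1C)c(ccc2)CNc1c[n:1]c(cc1)-c1ccc(Cl)cc1)<-[C:3]1N(c2c(C)cc(cc2C)C)C=CN1c1c(cc(cc1C)C)C`. In the starting complex Au5 holds a dimesityl imidazolylidene carbene. C4 bears a methyl, and C6 bears a phenol ring whose oxygen O7 carries the proton H7. The step is the attack of an ortho heteroatom on an aryl alkyne bound to gold. As the drawing has it, C4-O7 forms while Au5-C4 breaks. This is one step of the cycle, from a complex treated as already formed. The complex is a cation with one charge, computed without a counterion. A neural network potential named OrbMol v2 gave energies and coordinates. The phenol ring also carries a methylene and amine link to a pyridine with the ring nitrogen N1.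

The forecaster was given the structures, the type of step, the method and a remark on the start, but no number. The forecaster saw a gold softened by its strong carbene donor, an alkyne activated without extreme, and mesityl walls that left the attack open. It took the phenol oxygen for a weak nucleophile, its electrons shared with the ring, and noted that it kept its proton with no base assisting, even with the pyridine nitrogen tethered nearby. It reasoned that the product was thus an oxygen-protonated benzofuran, a very acidic oxonium, its charge only partly eased by the electron-rich carbon on gold and by the methyl. The new aromatic furan and the strong gold-carbon sigma bond paid back much of that cost but not all, and the gas phase offered nothing around the packed charge, so it judged the step uphill. It reasoned that bending at both alkyne carbons added strain to the ring closing. It judged that an uphill step pointed to a fairly late saddle point, with O7 already well bonded to C4 and the gold slipped toward C6.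

OrbMol v2 approximates ωB97M-V/def2-TZVPD, and a small network taught at this level on like steps corrected the electronic energies. Zero-point energy is left out of the electronic energies. Numbers mean gas-phase electronic energy, counted from the first minimum. The step passes through a saddle point 13.8 kcal/mol above the start. The barrier comes from one starting conformer. The guess for the barrier, 16.0 kcal/mol, lay 2.2 kcal/mol too high. The step ends 10.6 kcal/mol above its start. That leaves 3.2 kcal/mol for the reverse step. The forecast of 7.0 kcal/mol for the end minus the start proved 3.6 kcal/mol too low.

At the saddle point C4-O7 is 1.88 Å, at the end 1.53 Å. On C4-O7 in the transition structure the forecaster offered 1.86 Å, which is 0.02 Å too short. Au5-C4 comes to 2.85 Å at the transition state, against 2.25 Å at the start and 2.98 Å at the end. The forecast of 2.80 Å for Au5-C4 at the saddle proved 0.05 Å too short. In the end drawing the gold sits on C6 alone. Au5-C6 is 2.19 Å at the start, 2.07 Å in the transition state and 2.04 Å at the end. Au5-C3 is 2.03 Å at the start, 2.03 Å in the transition state and 2.04 Å at the end. C6 and C4 end as neighbours in the new furan ring, which holds O7. At the start C6-C4 is 1.23 Å, at the saddle point 1.29 Å, at the end 1.33 Å. The angle Au5-C6-C4 is 76° at the start, 115° at the saddle point and 123° at the end. The angle C3-Au5-C6 runs from 175° at the saddle to 176° at the end. In the end drawing H7 stays on O7. The distance H7···N1 runs from 3.1 Å at the start to 2.2 Å at the transition state and to 2.1 Å at the end.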